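`N/[C:6](O)=[CH:3]/[CH:5]=[O:1]`

An amino group and a hydroxyl group sit on C6, and an aldehyde group, C5 with its oxygen O1, sits on the other side of C3: `N/[C:6](O)=[CH:3]/[CH:5]=[O:1]>>N[C@@:6]1(O)[O:1][CH:5]=[CH:3]1`. The class of this step gathers steps that start from one molecule, drawn from a public data set and recomputed alike, in each of which, as here, a carbon-oxygen bond forms, a carbon-carbon single bond becomes a double bond, a carbon-carbon double bond becomes a single bond and a carbon-oxygen double bond becomes a single bond. For the class it counts which bonds change and which of them share an atom, nothing else in the molecule; no member has more than 9 non-hydrogen atoms. The reactant is an open chain with C6, C3, C5 and O1 in a row: C6 and C3 share a double bond, C3 and C5 a single bond, and C5 and O1 a double bond. C3 and C5 each carry one hydrogen, and O1 is bonded to C5 alone. The two ends of that row, C6 and O1, are the atoms that become joined: C6-O1 forms, and nothing breaks. C6-C3 drops to a single bond, C5-C3 rises to a double bond and C5-O1 drops to a single bond. One molecule goes in and one comes out, an isomer of the reactant. New in the product is a four-membered ring with one oxygen in it. C6 now bears four single bonds, to the amino group, the hydroxyl group, O1 and C3, and is drawn as a stereocentre. O1 now links C6 and C5, and the ring's double bond lies between C5 and C3. Both barriers are electronic energies in the gas phase, counted from the minimum at the reactant end of the path, on geometries from B3LYP-D3(BJ)/def2-SVP. From M06-2X/def2-TZVP to ωB97M-V/def2-TZVP this step's barrier goes from 45.4 kcal/mol to 43.6 kcal/mol: by -1.8 kcal/mol. Among the 123 steps of its class computed alike the median move is -2.5 kcal/mol; between -3.0 kcal/mol and -2.0 kcal/mol lie eight of ten: this step lies over the upper end of that span. An estimate for a next step of the class computed alike: its barrier at M06-2X/def2-TZVP and the class's median on top, 0.5 kcal/mol either way, for the barrier at ωB97M-V/def2-TZVP; eight of ten or more of the counted steps bear that out. Taken as it is, this step's barrier at M06-2X/def2-TZVP misses the one at ωB97M-V/def2-TZVP by 1.8 kcal/mol; once the median is added the distance is 0.7 kcal/mol (the sum: 42.9 kcal/mol): outside the allowance. The 123 steps counted include this step.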